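I start with the drawing: `COC(=O)[N-:1][N+:6](C)=[CH2:4].C[C:3]#[C:5]c1ccoc1>>COC(=O)[N:1]1[N:6](C)[CH2:4][C:5](c2ccoc2)=[C:3]1C`. I take the left molecule atom by atom. N1 carries the negative charge and the methoxycarbonyl group. N6 is its neighbour; it carries the positive charge and a methyl group. N6 is double-bonded to C4, a methylene carbon. Now the alkyne. C3 bears a methyl group and C5 bears a furan ring. So each alkyne carbon has one group on it, and the two groups differ.

On the right I see C4 joined to C5 and N1 joined to C3. Two bonds form, C4-C5 and N1-C3. C4-N6 drops to a single bond. C5-C3 is drawn triple on the left and double on the right. N1 and N6 stay bonded to each other, so the new bonds close a ring. That ring has five members. In the drawn product, the furan ring stays on C5 and the methyl group stays on C3. Neither nitrogen carries a formal charge on the right.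

As drawn, from left to right, this step is a 1,3-dipolar cycloaddition of an azomethine imine to an alkyne. The path runs in one stage.

That gives me the drawn changes, and I commit to them. What I still lack is the energy and the geometry along the way. Before any numbers, I fix my terms. Unless the sentence names something else, read every energy as electronic energy at B3LYP-D3(BJ)/def2-SVP in the gas phase and every barrier as measured from the complex of the two partners. Also, by bond order is meant the Wiberg bond order in the IAO basis.

I move along the path now, from the left side of the drawing toward the right. Where does the transition state lie? The transition state is reached at 36% of the stretch of the path in which the bonds change. Does that make it early or late? Early or late is judged here by the bond orders: on average the two forming bonds have come 26% of their way at the transition state (early under 40%, late over 60%), which makes it early; the place on the way, in per cent of the stretch, is a second measure.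

How high is the barrier? The climb comes out as a barrier of 13.2 kcal/mol at B3LYP-D3(BJ)/def2-SVP in the gas phase, in electronic energy, above the complex of the two partners. Beside it stands a barrier of 16.0 kcal/mol at ωB97M-V/def2-TZVP//B3LYP-D3(BJ)/def2-SVP in the gas phase, in electronic energy, above the complex of the two partners.

I keep C4-N6 and C5-C3 aside and follow the two new bonds. Next I look at C4-C5 and N1-C3. 50% of the way along the stretch of the path in which the bonds change, the electronic energy at B3LYP-D3(BJ)/def2-SVP in the gas phase lies 10.0 kcal/mol above the complex of the two partners; C4-C5 measures 1.99 Å (bond order 0.54), N1-C3 measures 2.17 Å (0.41).

Then I return to the same two labels, C4-C5 and N1-C3. 100% of the way along that stretch, the energy lies at -33.7 kcal/mol; C4-C5 measures 1.54 Å (bond order 0.97), N1-C3 measures 1.53 Å (0.98). From the point at 100% of that stretch the energy has 21.9 kcal/mol yet to fall to the minimum at the product end of the path. The calculation gives a -55.6 kcal/mol reaction energy at B3LYP-D3(BJ)/def2-SVP in the gas phase, in electronic energy, between the minima at the two ends of the path.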